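Notes to self on the chlorofuran plus enal cycloaddition. On seeing the structures, the forecaster thought of a ring-forming addition in which one molecule gives four carbons and the other two. What the drawings show: `Cl[c:7]1o[cH:6][cH:2][cH:5]1.O=C/[CH:3]=[CH:4]/C(F)(F)F>>O=C[C@H:3]1[C@:7]2(Cl)O[C@@H:6]([CH:2]=[CH:5]2)[C@@H:4]1C(F)(F)F`. Two bonds form, C7-C3 and C6-C4. C7 bears the chlorine, C3 bears the aldehyde group, C4 bears the trifluoromethyl group, and C6 is the unsubstituted carbon next to the ring oxygen.

The forecaster reasoned that the aldehyde and trifluoromethyl groups pull electron density out of the double bond, so that the furan would donate and the enal would accept. It reasoned that the chlorine on C7 pushes the main donor weight onto C6. It thought that the aldehyde puts the main acceptor weight on C4. The C6-C4 contact was expected to be the strongly engaged one, and C7-C3 was expected to stay clearly longer at the saddle point. The forecaster argued that the pairing of the chlorine-bearing carbon with the aldehyde-bearing carbon should be the harder approach as well.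

For the barrier, the forecaster reasoned that the furan would have to give up part of its ring stabilisation, which should add to the cost. It thought that the doubly substituted enal and the attraction between the groups in the endo arrangement should take some of that cost back. For the position of the saddle point, the forecaster pictured one bond advanced, the other still long and the ring only partly deformed, and it judged that the transition state would be central.

Now the calculation, geometry first. Naming for the rest of these notes: partner A is `Cl[c:7]1[cH:5][cH:2][cH:6]o1`, which bears C2, C5, C6 and C7, and partner B is `O=C/[CH:3]=[CH:4]/C(F)(F)F`, which bears C3 and C4. The reacting atoms make a ring of six atoms at the saddle point, endo and with the aldehyde carbonyl group s-cis to the reacting double bond beside it. The optimised structure has a C7-C3 distance of 2.50 Å at the transition state. The forecast of 2.45 Å for C7-C3 came out 0.05 Å too short, which counts as a hit. The other contact, in the same structure, shows a C6-C4 distance of 1.92 Å. On that bond, the forecast of 2.15 Å for C6-C4 came out 0.23 Å too long.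

Next question: how far have the bonds come? A convention to keep in mind: the charges are IAO charges and the bond orders are of Wiberg's kind, in the IAO basis. By that count, C7-C3 stands at 24% of its change in bond order at the transition state, and C6-C4 stands at 57% of its change in bond order. Over both, the two forming bonds have made 40% of their change in bond order on average. The blind forecast that the transition state would be central holds: the saddle point is central.

Charge flow, for the record: partner A has given up 0.25 e of charge at the transition state.

Finally the energy. Convention: barriers are counted from the separated molecules; unless something else is named they are given in electronic energy, in the gas phase, at B3LYP-D3(BJ)/def2-SVP. Split into parts, the 17.4 kcal/mol of electronic energy to distort partner A, the 15.6 kcal/mol of electronic energy to distort partner B and the electronic interaction energy of -24.1 kcal/mol between them add up to the barrier of 8.9 kcal/mol in electronic energy above the separated molecules at B3LYP-D3(BJ)/def2-SVP in the gas phase. As for the height, the blind forecast of 16.0 kcal/mol for the barrier in electronic energy above the separated molecules at B3LYP-D3(BJ)/def2-SVP in the gas phase came out 7.1 kcal/mol too high.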